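`COC(=O)[CH:6]=[N+:4]=[N-:2].CN(C)[CH:7]=[CH2:9]`

Notes to self on the diazo ester plus enamine step. On seeing the structures, the forecaster thought of a matched pair of partners. The forecaster reasoned that the amino nitrogen would push electron density onto C9. It reasoned that the ester group would pull density away from C6, and that N2 should then be the electrophilic end. The forecaster expected C9 to attack N2 as the natural bonding event, and it expected C6 and C7 to join afterwards. The distance from N2 to C9 should therefore already lie inside bond-forming range at the saddle point, while the forecaster pictured C6 and C7 still held apart. On the energy side, the forecaster argued that the pairing should keep the electronic cost down. It reasoned that bringing two molecules together and freezing their rotations would add to the free energy, and its number for the barrier was guessed from those two contributions. The forecaster concluded that the transition state would be early, since it pictured both pi systems as still intact there.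

Now what the drawing itself says. For the names, partner A is `COC(=O)[CH:6]=[N+:4]=[N-:2]`, which bears N2, N4 and C6, and partner B is `[CH2:9]=[CH:7]N(C)C`, which bears C7 and C9. The whole step is `COC(=O)[CH:6]=[N+:4]=[N-:2].CN(C)[CH:7]=[CH2:9]>>COC(=O)[C@H:6]1[N:4]=[N:2][CH2:9][C@@H:7]1N(C)C`. Two new bonds appear: C6-C7 forms and N2-C9 forms. The product `COC(=O)[C@H:6]1[N:4]=[N:2][CH2:9][C@@H:7]1N(C)C` is a ring of five atoms that holds two neighbouring nitrogens, with the ester group on C6 and the dimethylamino group on C7. At the saddle point the reacting atoms make a ring of five, with the ester carbonyl group s-trans to the reacting N4-C6 double bond.

Geometry next, starting with the carbon-carbon contact. The optimised saddle point has a C6-C7 distance of 2.44 Å at the transition state. For that contact, the forecast of 2.65 Å for C6-C7 came out 0.21 Å too long. The nitrogen end comes with an N2-C9 distance of 1.94 Å. The forecast of 2.10 Å for N2-C9 came out 0.16 Å too long. For reference, the finished ring shows a C6-C7 distance of 1.56 Å at the product end of the path and an N2-C9 distance of 1.48 Å.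

How far has each bond come? A convention is needed here: the bond orders are of Wiberg's kind, in the IAO basis and the charges are IAO charges, at B3LYP-D3(BJ)/def2-SVP. In those terms, the bond order of N2-C9 at the transition state, 0.53, is larger than that of C6-C7, 0.26. Counted as progress, C6-C7 has covered 27% of the way to its product bond order at the transition state, and N2-C9 has covered 53% of the way to its product bond order. On the sequence, along the path C6-C7 lags behind N2-C9, and the path has a single stage. The calculation also assigns a synchronicity of 0.68 at the transition state. Averaging over the pair, the two forming bonds have made 40% of their change in bond order on average at the transition state. Where the saddle point lies on the path: the blind forecast that the transition state would be early does not hold: the transition state is central.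

A quick look at the electron flow. The frontier orbitals say that the gap from the HOMO of partner A to the LUMO of partner B at B3LYP-D3(BJ)/def2-SVP, 7.9 eV, is larger than the gap from the HOMO of partner B to the LUMO of partner A at B3LYP-D3(BJ)/def2-SVP, 3.2 eV. In terms of charge, partner B has given up 0.24 e of charge at the transition state. C9 carries a charge of -0.42 e on C9 at the reactant end of the path and a charge of -0.31 e on C9 at the transition state.

Energies. The convention to remember: the level is ωB97M-V/def2-TZVP//B3LYP-D3(BJ)/def2-SVP in the gas phase and the energies are given in free energy (low modes after Grimme, 1 atm), unless something else is named; a barrier is counted from the separated molecules. The ring closure comes with a -8.7 kcal/mol reaction energy in free energy (low modes after Grimme, 1 atm) between the separate, relaxed molecules of the two sides at ωB97M-V/def2-TZVP//B3LYP-D3(BJ)/def2-SVP in the gas phase. What does a medium do to the climb? In the continuum test, going from the gas phase to the SMD (solvation model based on density) continuum model of acetonitrile at B3LYP-D3(BJ)/def2-SVP, in electronic energy, moves the barrier, counted from the separated molecules, by 0.6 kcal/mol, which counts as about the same. Two other functionals are worth noting for later: one yields a barrier of 30.7 kcal/mol in free energy (low modes after Grimme, 1 atm) above the separated molecules at B3LYP-D3(BJ)/def2-SVP in the gas phase. Another yields a barrier of 35.3 kcal/mol in free energy (low modes after Grimme, 1 atm) above the separated molecules at ωB97X-D/6-311+G(d,p)//B3LYP-D3(BJ)/def2-SVP in the gas phase. The reference value is a barrier of 36.3 kcal/mol in free energy (low modes after Grimme, 1 atm) above the separated molecules at ωB97M-V/def2-TZVP//B3LYP-D3(BJ)/def2-SVP in the gas phase. Against that value, the blind forecast of 22.0 kcal/mol for the barrier in free energy (low modes after Grimme, 1 atm) above the separated molecules at ωB97M-V/def2-TZVP//B3LYP-D3(BJ)/def2-SVP in the gas phase came out 14.3 kcal/mol too low.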